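`Clc1ccc([S@:1]([CH2:5][CH:2]=[CH2:8])=[O:4])cc1`

A: Start with the ring in which the bonds change: S1, O4, C8, C2 and C5, five atoms. In `Clc1ccc([S@:1]([CH2:5][CH:2]=[CH2:8])=[O:4])cc1` the sulfur S1 carries the oxygen O4 and the allyl carbon C5. The allyl chain runs from C5 through C2 to the terminal methylene C8.

B: And the product?

A: `Clc1ccc([S:1][O:4][CH2:8][CH:2]=[CH2:5])cc1`. C8-O4 forms, C5-S1 breaks. C2-C5 rises to a double bond, C8-C2 drops to a single bond, and S1-O4 drops to a single bond. The chlorophenyl group stays on S1 throughout.

B: One saddle point, then. How high is it, and in which kind of energy do you quote it?

A: The convention comes ahead of any number: barriers are counted from the reactant at its lowest located minimum; unless something else is named they are given in electronic energy, in the gas phase, at ωB97M-V/def2-TZVP//B3LYP-D3(BJ)/def2-SVP. The calculation gives a barrier of 23.8 kcal/mol in electronic energy above the reactant at its lowest located minimum at ωB97M-V/def2-TZVP//B3LYP-D3(BJ)/def2-SVP in the gas phase.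

B: What does zero-point energy do to that?

A: According to the calculation, going from electronic energy to electronic energy with zero-point energy moves the barrier, counted from the reactant at its lowest located minimum, by 0.6 kcal/mol, which counts as about the same. The next kind is the enthalpy, where the calculation gives a barrier of 22.8 kcal/mol in enthalpy above the reactant at its lowest located minimum at ωB97M-V/def2-TZVP//B3LYP-D3(BJ)/def2-SVP in the gas phase.

B: And the free energy of activation here?

A: The calculation gives a barrier of 23.9 kcal/mol in free energy (harmonic, 1 atm) above the reactant at its lowest located minimum at ωB97M-V/def2-TZVP//B3LYP-D3(BJ)/def2-SVP in the gas phase.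

B: Say what that quantity is.

A: The free energy of activation is the free energy of the transition state minus that of the reactant.

B: Does the treatment of the low modes matter?

A: With that treatment the calculation gives a barrier of 23.8 kcal/mol in free energy (low modes after Grimme, 1 atm) above the reactant at its lowest located minimum at ωB97M-V/def2-TZVP//B3LYP-D3(BJ)/def2-SVP in the gas phase.

B: And the standard state?

A: There the calculation gives a barrier of 23.9 kcal/mol in free energy (harmonic, 1 M) above the reactant at its lowest located minimum at ωB97M-V/def2-TZVP//B3LYP-D3(BJ)/def2-SVP in the gas phase.

B: Now keep the geometry and change the level. What comes out?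

A: In the calculations, the same saddle point gives a barrier in electronic energy above the reactant at its lowest located minimum in the gas phase of 11.4 kcal/mol at B3LYP-D3(BJ)/def2-SVP, 17.4 kcal/mol at B3LYP-D3(BJ)/def2-TZVP, 17.3 kcal/mol at ωB97M-V/def2-SVP and 23.8 kcal/mol at ωB97M-V/def2-TZVP.

B: Against the geometry's own level, what does the basis set alone do, and the functional alone?

A: For the basis set, going from B3LYP-D3(BJ)/def2-SVP to B3LYP-D3(BJ)/def2-TZVP//B3LYP-D3(BJ)/def2-SVP, in electronic energy in the gas phase, raises the barrier by 5.9 kcal/mol. For the functional, going from B3LYP-D3(BJ)/def2-SVP to ωB97M-V/def2-SVP//B3LYP-D3(BJ)/def2-SVP, in electronic energy in the gas phase, raises the barrier by 5.8 kcal/mol.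

B: Solvent models come at the end. Acetonitrile?

A: In one model, going from the gas phase to a conductor-like polarizable continuum model of acetonitrile at B3LYP-D3(BJ)/def2-SVP, in electronic energy, raises the barrier by 2.6 kcal/mol. In the other, going from the gas phase to the SMD (solvation model based on density) continuum model of acetonitrile at B3LYP-D3(BJ)/def2-SVP, in electronic energy, raises the barrier by 1.8 kcal/mol.

B: And toluene?

A: The calculation finds that going from the gas phase to a conductor-like polarizable continuum model of toluene at B3LYP-D3(BJ)/def2-SVP, in electronic energy, raises the barrier by 1.4 kcal/mol. In the second model, going from the gas phase to the SMD (solvation model based on density) continuum model of toluene at B3LYP-D3(BJ)/def2-SVP, in electronic energy, moves the barrier by 0.6 kcal/mol, which counts as about the same.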